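`C=C/[CH:5]=[CH:7]\[CH:1]=[CH:3]/[CH2:2]C1OCCO1>>C=C[CH2:5]/[CH:7]=[CH:1]\[CH:3]=[CH:2]\C1OCCO1`

`C=C/[CH:5]=[CH:7]\[CH:1]=[CH:3]/[CH2:2]c1ccoc1>>C=C[CH2:5]/[CH:7]=[CH:1]\[CH:3]=[CH:2]\c1ccoc1`

Taken from left to right as drawn, each of the two reactions is a [1,5]-sigmatropic hydrogen shift.

The single change between the two structures is the group on C2. In the 1,3-dioxolan-2-yl member that group is a saturated five-membered ring with two oxygens, joined through the carbon that stands between them. In the 3-furyl member it is an unsaturated five-membered ring with one oxygen, joined through a carbon with no oxygen neighbour. On the left-hand side of each reaction stands an open carbon chain: C2 carries H2 and the group, and double bonds join C3 to C1 and C7 to C5, with a vinyl end on C5. On the right-hand side stands an isomer of that chain, with the former H2 on C5. The same bonds change in both reactions. H2-C5 forms and H2-C2 breaks. C2-C3 rises to a double bond and C1-C7 rises to a double bond. C3-C1 drops to a single bond and C7-C5 drops to a single bond. The group stands on C2 on both sides, directly on an atom whose bonds change: a saturated carbon on the left-hand side, a double-bonded carbon on the right-hand side.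

Lower means more negative or less positive, and a lower member is named only where the two differ by more than 1.0 kcal/mol; the reaction energies compared are electronic ones, for the gas phase; at neither level is a structure relaxed again: reactants and products stand as optimised at B3LYP-D3(BJ)/def2-SVP; a reaction energy is, for both members, the difference between the reactant and the product, each at its lowest located minimum, left-hand side subtracted from right-hand side.

At B3LYP/def2-SVP the 1,3-dioxolan-2-yl member shows a reaction energy of 6.2 kcal/mol, the 3-furyl member one of -0.5 kcal/mol; the 3-furyl member's reaction energy is the lower of the two, by 6.7 kcal/mol.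

The 1,3-dioxolan-2-yl member has a reaction energy of 7.7 kcal/mol at B3LYP-D3(BJ)/def2-SVP, the 3-furyl member one of 0.1 kcal/mol; the 3-furyl member's reaction energy is the lower of the two, by 7.6 kcal/mol.

On paper, the 3-furyl member's reaction forwards and the 1,3-dioxolan-2-yl member's backwards add up to an exchange, whose energy is the 3-furyl member's reaction energy less the 1,3-dioxolan-2-yl member's.

From B3LYP/def2-SVP to B3LYP-D3(BJ)/def2-SVP, +1.5 kcal/mol is the shift of the 1,3-dioxolan-2-yl member's reaction energy and +0.6 kcal/mol that of the 3-furyl member's: the difference goes from -6.7 kcal/mol to -7.6 kcal/mol, a change of 0.9 kcal/mol.

From 139 reactions of this class 243 pairs were formed and counted: by size, reaction energies shift by 0.7 kcal/mol in the median and differences change by 0.4 kcal/mol; eight in ten differences change by no more than 1.1 kcal/mol; ranking is possible at B3LYP/def2-SVP for 134 pairs: at B3LYP-D3(BJ)/def2-SVP the ranking comes out the same in 117, opposite in 2, too close to call in 15; this pair was itself counted for the class.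

Given a further pair from this class, the difference at B3LYP/def2-SVP is kept as the estimate at B3LYP-D3(BJ)/def2-SVP, with 1.1 kcal/mol either way covering eight cases out of ten; the lower member stays the lower in 117 of 134 pairs that can be ranked; one reaction energy alone shifts by 0.7 kcal/mol in the median, more than the 0.4 kcal/mol of a difference but short of double; agreement between the two settings is counted; the accuracy of either level is a separate matter.

The rule, applied to this pair, misses by 0.9 kcal/mol, within the 1.1 kcal/mol allowed; and the 3-furyl member keeps the lower reaction energy from B3LYP/def2-SVP to B3LYP-D3(BJ)/def2-SVP.

How often such an estimate holds was counted on some computed cases of the class; for further cases it may hold less often.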